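Two bonds have to be made in `[CH2:9]=[N+:8]=[N-:4].C/[CH:2]=[CH:3]/C>>C[C@H:2]1[CH2:9][N:8]=[N:4][C@@H:3]1C`: C9-C2 and N4-C3. As drawn, from left to right, this step is a 1,3-dipolar cycloaddition of a diazo compound to an alkene. The diazo compound `[CH2:9]=[N+:8]=[N-:4]` is diazomethane, a chain of C9, N8 and N4 with a formal positive charge on the central N8 and a formal negative charge on the terminal N4; C9 bears two hydrogens. The alkene `C/[CH:2]=[CH:3]/C` is a butene whose doubly bonded carbons C2 and C3 each bear one methyl group and one hydrogen. C2-C3 drops to a single bond, and C9-N8 drops to a single bond. No bond breaks outright. The product `C[C@H:2]1[CH2:9][N:8]=[N:4][C@@H:3]1C` is a five-membered ring with a nitrogen-nitrogen double bond and no formal charges. In it, C2 and C3 are stereocentres, each bonded to a methyl group, a hydrogen and two ring atoms, and C9 is a methylene group between C2 and N8. The comparison is of electronic energies in the gas phase; one set of geometries, optimised at B3LYP-D3(BJ)/def2-SVP, serves both levels; a reaction energy is the difference between the separate, relaxed molecules of the two sides. This step's reaction energy is -33.0 kcal/mol at B3LYP-D3(BJ)/def2-SVP and -38.8 kcal/mol at ωB97M-V/def2-TZVP; the shift is -5.8 kcal/mol. For this class (719 counted steps), the shift has a median of -5.9 kcal/mol, eight of ten from -7.4 kcal/mol to -4.4 kcal/mol; this step is among those counted and lies inside that span. On a further step of the class, take 5.9 kcal/mol off its reaction energy at B3LYP-D3(BJ)/def2-SVP to estimate the one at ωB97M-V/def2-TZVP, give or take 1.5 kcal/mol, as far as that span reaches from the median; what the margin covers is the shift's spread among the counted steps, not the error of either level. For this step the rule yields -33.0 kcal/mol less 5.9 kcal/mol, that is -38.9 kcal/mol; the calculation at ωB97M-V/def2-TZVP has -38.8 kcal/mol; the two values lie 0.1 kcal/mol apart, inside the margin.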